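In the reactant `[H]/N=[CH:5]/[N:2](C)[C:9](=O)[OH:6]` the nitrogen N2 carries three substituents: a methyl group, the carboxylic acid carbon C9 and the formimidoyl carbon C5. C5 bears one hydrogen and is doubly bonded to an imine nitrogen that itself carries a hydrogen. C9 holds a carbonyl oxygen and the hydroxyl oxygen O6. The products are `C[N:2]=[C:9]=O` and `[H]/N=[CH:5]/[OH:6]`. To get there, the hydroxyl group has to pass from one carbon to the other: C5-O6 forms, N2-C5 breaks and C9-O6 breaks. N2-C9, drawn single in the reactant, rises to a double bond in the isocyanate. The four atoms N2, C5, O6 and C9 close a ring of four atoms at the transition state.

A forecaster who saw only the structures reasoned from the lone pairs. It reasoned that the imine nitrogen should make C5 open to attack by O6. The forecaster pictured the new bond at C5 as weakening the link to N2. It thought that N2 would then recover its lone pair and push it toward C9, and that this push would expel O6. The cleavage at N2 was therefore expected to precede the cleavage at C9, and the path was expected to run in two stages through a single saddle point. The forecaster argued that overlap in the four-membered arrangement would be poor, and that the cost of breaking two bonds would have to be paid in the barrier. It judged that the transition state should be central.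

For the energies that follow, barriers are counted from the minimum at the reactant end of the path; unless something else is named they are given in electronic energy, in the gas phase, at B3LYP-D3(BJ)/def2-SVP. As for the measure of bonding, the bond orders are of Wiberg's kind, in the IAO basis.

The place to look on the reactant side of the path is the gap between O6 and C5, set against the two bonds that are to be given up. In the calculation, 25% into the stretch of the path in which the bonds change, the electronic energy at B3LYP-D3(BJ)/def2-SVP in the gas phase stands at 29.2 kcal/mol above the minimum at the reactant end of the path; C5-O6 is 2.11 Å long (bond order 0.07), N2-C5 is 1.46 Å long (0.94), C9-O6 is 1.40 Å long (0.95).

What to look at next is the same trio of contacts at the top of the profile, where the hydroxyl oxygen is held between two carbons. There, 63% into that stretch the energy stands at 80.3 kcal/mol; C5-O6 is 1.59 Å long (bond order 0.66), N2-C5 is 1.77 Å long (0.50), C9-O6 is 1.76 Å long (0.45). This point is the saddle itself: the transition state comes at 63% of the stretch of the path in which the bonds change. For the two bonds at the oxygen, at the transition state, C5-O6 and C9-O6 are about equally far along.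

How are the three changes spread over the path? The computed bond orders locate each midpoint: C5-O6 is half changed at 58% of the stretch of the path in which the bonds change, C9-O6 is half changed at 59% of that stretch, and N2-C5 is half changed at 61% of that stretch. On the sequence of the two cleavages, the blind forecast that N2-C5 would change before C9-O6 along the path stays open: the calculation does not settle it. The forecast that the path would run in two stages does not hold: along the path the bonds change in one stage. Regarding the place of the saddle point, the forecast that the transition state would be central holds: judged by how far the bond changes have come, the transition state is central.

There remains the height of the profile. The optimised path shows a barrier of 80.3 kcal/mol in electronic energy above the minimum at the reactant end of the path at B3LYP-D3(BJ)/def2-SVP in the gas phase. A single-point evaluation on the same geometries yields a barrier of 80.5 kcal/mol in electronic energy above the minimum at the reactant end of the path at ωB97M-V/def2-TZVP//B3LYP-D3(BJ)/def2-SVP in the gas phase. For the height, the blind forecast of 32.0 kcal/mol for the barrier in electronic energy above the minimum at the reactant end of the path at B3LYP-D3(BJ)/def2-SVP in the gas phase was 48.3 kcal/mol too low.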